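`C[C@@H:7]([OH:5])[C@@H:2]1OC[CH2:4]1`

Three bonds of the starting alcohol break in this fragmentation, and one new bond appears. H5-H4 forms; C4-H4 breaks, C7-C2 breaks and O5-H5 breaks. The reactant `C[C@@H:7]([OH:5])[C@@H:2]1OC[CH2:4]1` carries a hydroxyl group on C7, and C7 is attached to C2, a carbon of the four-membered ring that stands next to the ring oxygen. C4 is the ring neighbour of C2 and bears H4. The written products are acetaldehyde, `C[CH:7]=[O:5]`, the unsaturated four-membered ether `C1O[CH:2]=[CH:4]1`, and dihydrogen, `[H][H]`. In the drawn structures C7-O5 rises to a double bond, and C2-C4 rises to a double bond as well. The whole change reads `C[C@@H:7]([OH:5])[C@@H:2]1OC[CH2:4]1>>C[CH:7]=[O:5].C1O[CH:2]=[CH:4]1.[H][H]`.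

Counting round the reacting atoms gives H4, C4, C2, C7, O5 and H5, so the atoms that exchange bonds close a ring of six. Every bond of that ring changes its character between the two ends of the path. The structures alone leave several matters open. How long are the four bonds of interest near the start of the stretch in which they change, and what has the energy reached there? Where on that stretch does the transition state lie? Do the two bonds to hydrogen that must be given up change together or one after the other? How high is the barrier?

Two conventions are needed for what comes next. On the descriptors, by bond order is meant the Wiberg bond order in the IAO basis, by charge the IAO charge. On the energies, what follows is electronic energy at B3LYP-D3(BJ)/def2-SVP in the gas phase wherever nothing else is named, with each barrier counted from the minimum at the reactant end of the path.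

The place to begin is the reactant end, with attention on the link between the side chain and the ring and on the distance separating the two hydrogen atoms. The calculation finds that 4% into the stretch of the path in which the bonds change, the electronic energy at B3LYP-D3(BJ)/def2-SVP in the gas phase stands at 30.7 kcal/mol above the minimum at the reactant end of the path; H5-H4 is 1.56 Å long (bond order 0.02), C4-H4 is 1.10 Å long (0.93), C7-C2 is 1.96 Å long (0.83), O5-H5 is 0.97 Å long (0.84).

The next matter is the location of the saddle point. According to the calculation, the transition state comes at 59% of the stretch of the path in which the bonds change. In terms of the bond changes, judged by how far the bond changes have come, the transition state is late.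

Beyond the saddle point the interest passes to the hydrogen pair and to what remains of its former attachments to carbon and oxygen. The calculation shows that 74% into the stretch of the path in which the bonds change, the electronic energy at B3LYP-D3(BJ)/def2-SVP in the gas phase stands at 82.5 kcal/mol above the minimum at the reactant end of the path; H5-H4 is 0.79 Å long (bond order 0.78), C4-H4 is 1.78 Å long (0.12), C7-C2 is 2.36 Å long (0.15), O5-H5 is 1.57 Å long (0.13).

The question of sequence can be put for one pair of bonds only, the two bonds that release the hydrogen atoms. For these, along the path C4-H4 and O5-H5 change together. For the course as a whole, the path runs in one stage.

There remains the height of the climb. For the path itself the calculation gives a barrier of 87.1 kcal/mol in electronic energy above the minimum at the reactant end of the path at B3LYP-D3(BJ)/def2-SVP in the gas phase. A single-point evaluation on the same geometries gives a barrier of 97.2 kcal/mol in electronic energy above the minimum at the reactant end of the path at ωB97M-V/def2-TZVP//B3LYP-D3(BJ)/def2-SVP in the gas phase.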